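Look at the reactant `C/C(ON)=[C:1]1/[O:6][NH:2]1` with me and take stock of what is drawn. There is a ring of three atoms: the carbon C1, the oxygen O6 and the nitrogen N2, which carries a hydrogen. C1 also holds a double bond that points out of the ring, to a carbon bearing a methyl group and an aminooxy group. Now look at the product `CC(ON)=[C:1]=[NH+:2][O-:6]`. The ring is gone. C1-O6 breaks, N2-C1 rises to a double bond, and the drawing puts a positive formal charge on N2 and a negative one on O6. C1 now stands between two double bonds.

What would you say about this step from the drawings alone? A forecaster who saw only the structures tried it. The forecaster reasoned that the lone pair on N2 could feed into C1 while the ring opens, and that the negative charge on O6 would sit beside a positive nitrogen. The forecaster argued that the oxygen-bearing alkene could push electron density toward C1 as well. Against this, it reasoned that straightening the chain at C1 and N2 and separating charge without a surrounding medium would cost energy. The barrier was therefore expected to be of middling height. The forecaster pictured a transition state midway along, where the ring bond would be stretched but the chain would still be bent. Since a single bond breaks, it expected the electrons to reorganise smoothly with it, so that the path would show neither an intermediate nor a shoulder.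

Now we walk the path, and we need two conventions. On the energies: what follows is electronic energy at B3LYP-D3(BJ)/def2-SVP in the gas phase wherever nothing else is named, with each barrier counted from the minimum at the reactant end of the path. On the electronic bookkeeping: the charges are IAO charges and the bond orders are of Wiberg's kind, in the IAO basis.

Keep your eye on the ring bond between carbon and oxygen. Near the start, at 7% of the stretch of the path in which the bonds change the electronic energy at B3LYP-D3(BJ)/def2-SVP in the gas phase is 9.0 kcal/mol above the minimum at the reactant end of the path, with C1-O6 at 1.41 Å (bond order 0.95). Where does the same bond stand when you have gone a good way further? There, at 75% of that stretch the energy is 41.6 kcal/mol, with C1-O6 at 1.85 Å (bond order 0.63).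

Where is the top? In the calculation, the transition state comes at 93% of the stretch of the path in which the bonds change. As to its position, the blind forecast that the transition state would be central does not hold: judged by how far the bond changes have come, the transition state is late.

How many stages does the walk have? The forecast that the path would run in one stage holds: the path runs in one stage.

That leaves the height of the climb. The path we have just walked has a barrier in electronic energy above the minimum at the reactant end of the path at B3LYP-D3(BJ)/def2-SVP in the gas phase that comes to 45.0 kcal/mol. Single-point energies on the same geometries yield a barrier in electronic energy above the minimum at the reactant end of the path at ωB97M-V/def2-TZVP//B3LYP-D3(BJ)/def2-SVP in the gas phase that comes to 47.9 kcal/mol. On the height, then, the blind forecast of 22.0 kcal/mol for the barrier in electronic energy above the minimum at the reactant end of the path at B3LYP-D3(BJ)/def2-SVP in the gas phase came out 23.0 kcal/mol too low.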